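We start with what the drawing gives us, so here is the step on the board: `CC(C)C[S@@:7](=O)[O:1][CH2:4][CH:6]=[CH2:5]>>CC(C)C[S@:7](=O)([CH2:5][CH:6]=[CH2:4])=[O:1]`. On the left, S7 carries an isobutyl group and a doubly bonded oxygen, and its third neighbour is O1. O1 sits on the methylene carbon C4, C4 is joined to C6, and C6 is double-bonded to the methylene end C5. On the right, S7 holds C5, and O1 is a second doubly bonded oxygen on sulfur. The step drawn here, read from left to right, is a [2,3] rearrangement of an allyl sulfinate to an allyl sulfone.

Reading the two sides against each other, C5-S7 is the new bond and C4-O1 breaks. C6-C4 rises to a double bond, C5-C6 drops to a single bond, and O1-S7 rises to a double bond. At the transition state the reacting atoms form a ring of five atoms.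

How high is the saddle point of this step? And how much does that answer depend on the kind of energy we quote and on where we begin the count?

To fix terms, the level is ωB97M-V/def2-TZVP//B3LYP-D3(BJ)/def2-SVP in the gas phase and the energies are given in electronic energy, unless something else is named; a barrier is counted from the reactant at its lowest located minimum. On that footing the calculation finds a 35.3 kcal/mol barrier in electronic energy above the reactant at its lowest located minimum at ωB97M-V/def2-TZVP//B3LYP-D3(BJ)/def2-SVP in the gas phase. With zero-point energy on the board, we write a 34.2 kcal/mol barrier in electronic energy with zero-point energy above the reactant at its lowest located minimum at ωB97M-V/def2-TZVP//B3LYP-D3(BJ)/def2-SVP in the gas phase. Then comes a 33.9 kcal/mol barrier in enthalpy above the reactant at its lowest located minimum at ωB97M-V/def2-TZVP//B3LYP-D3(BJ)/def2-SVP in the gas phase.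

The free energy of activation is the Gibbs free energy of the saddle point minus that of the starting minimum, at a given temperature and standard state.

The harmonic treatment yields a 34.8 kcal/mol barrier in free energy (harmonic, 1 atm) above the reactant at its lowest located minimum at ωB97M-V/def2-TZVP//B3LYP-D3(BJ)/def2-SVP in the gas phase. Treating the low modes after Grimme brings us to a 34.7 kcal/mol barrier in free energy (low modes after Grimme, 1 atm) above the reactant at its lowest located minimum at ωB97M-V/def2-TZVP//B3LYP-D3(BJ)/def2-SVP in the gas phase. Now the standard state, where the harmonic treatment gives a 34.8 kcal/mol barrier in free energy (harmonic, 1 M) above the reactant at its lowest located minimum at ωB97M-V/def2-TZVP//B3LYP-D3(BJ)/def2-SVP in the gas phase. Grimme's low modes at that standard state give a 34.7 kcal/mol barrier in free energy (low modes after Grimme, 1 M) above the reactant at its lowest located minimum at ωB97M-V/def2-TZVP//B3LYP-D3(BJ)/def2-SVP in the gas phase.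

How large is each shift, taken on its own? Going from electronic energy to enthalpy at B3LYP-D3(BJ)/def2-SVP in the gas phase lowers the barrier, counted from the reactant at its lowest located minimum, by 1.4 kcal/mol. Likewise, going from electronic energy to free energy (low modes after Grimme, 1 M) at B3LYP-D3(BJ)/def2-SVP in the gas phase moves the barrier, counted from the reactant at its lowest located minimum, by 0.6 kcal/mol, which counts as about the same.

Now the zero of the count. So far every barrier has started from the reactant at its lowest located minimum. The minimum at the reactant end of the path is a starting point of its own, and from there we have a 35.4 kcal/mol barrier in electronic energy above the minimum at the reactant end of the path at ωB97M-V/def2-TZVP//B3LYP-D3(BJ)/def2-SVP in the gas phase.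

Where does the step lead? The step has a reaction energy in electronic energy between the minima at the two ends of the path at B3LYP-D3(BJ)/def2-SVP in the gas phase that comes to 3.0 kcal/mol. The step shows a reaction energy in electronic energy between the minima at the two ends of the path at ωB97M-V/def2-TZVP//B3LYP-D3(BJ)/def2-SVP in the gas phase that comes to -10.2 kcal/mol.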